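Note to self, groups on the reacting atoms, straight off the drawing: `COC(=O)[C@:9]12C[C@H](OC)[C@H:2]([CH:5]=[CH:4]1)[O:6][C:8]2=O>>COC(=O)[C:9]1=[CH:4][CH:5]=[CH:2][C@@H](OC)C1.O=[C:8]=[O:6]`. The step drawn here, read from left to right, is a retro-Diels-Alder loss of carbon dioxide from the bicyclic adduct of a 2-pyrone and an alkene.

C9 is a quaternary bridgehead: it carries the methyl ester group and is bonded to C8, to C4 and to an unlabelled methylene carbon. C2 is the other bridgehead: it carries one hydrogen and is bonded to O6, to C5 and to an unlabelled ring carbon that bears a methoxy group and one hydrogen. That methoxy-bearing carbon is joined to the methylene carbon, which gives a saturated two-carbon bridge between C2 and C9. The second bridge is the double bond between C4 and C5, each of them with one hydrogen. The third is the lactone link of C8 and O6, where C8 also carries a carbonyl oxygen. Any two of the bridges make a six-membered ring.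

Two bonds break: C9-C8 and C2-O6. O6-C8 rises to a double bond, and C8 departs with its two oxygens as carbon dioxide, `O=C=O`. New in the carbocycle of `COC(=O)[C:9]1=[CH:4][CH:5]=[CH:2][C@@H](OC)C1`: C9-C4 rises to a double bond, C5-C2 rises to a double bond, and C4-C5 drops to a single bond. C9 now bears the ester group on a double bond, and C2 keeps its one hydrogen on a double bond.

Gas phase, electronic energies, barriers from the reactant at its lowest located minimum; the geometries come from B3LYP-D3(BJ)/def2-SVP. From B3LYP/def2-SVP to B3LYP-D3(BJ)/def2-SVP this step's barrier goes from 32.6 kcal/mol to 31.2 kcal/mol: by -1.4 kcal/mol. Over 244 steps of the class, computed alike, that change has a median of -0.3 kcal/mol; its middle eight tenths run from -0.7 kcal/mol to +0.2 kcal/mol: this step lies under the lower end of that span. The class's median move is small, -0.3 kcal/mol, so it is the allowance that counts; for a next step of this class computed alike, add the class's median to its barrier at B3LYP/def2-SVP and allow 0.5 kcal/mol either way for the barrier at B3LYP-D3(BJ)/def2-SVP: it held in eight of ten or more of these steps. Left as it stands, this step's 32.6 kcal/mol at B3LYP/def2-SVP lies 1.4 kcal/mol from its barrier at B3LYP-D3(BJ)/def2-SVP; the sum with the median, 32.3 kcal/mol, is 1.1 kcal/mol off, outside the allowance. This step is itself among the 244 steps counted. B3LYP-D3(BJ)/def2-SVP puts this step's barrier too low: on the same geometries ωB97M-V/def2-TZVP gives 38.3 kcal/mol.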